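Faced with `COc1cccc([NH2+:9][BH3-:3])c1.O=[C:2]=[O:8]>>COc1cccc([NH:9][BH2:3])c1.O=[CH:2][OH:8]`, the forecaster pictured a hydride leaving boron for the carbon of carbon dioxide and a proton on nitrogen passing to one oxygen. The step drawn here, read from left to right, is a transfer of two hydrogens from an amine borane to carbon dioxide. Let us fix the names you will need: partner A is `[BH3-:3][NH2+:9]c1cccc(OC)c1`, which bears B3, H9, H3 and N9, and partner B is `O=[C:2]=[O:8]`, which bears C2 and O8. Now read the drawing with me. On the left, N9 carries H9 and the aryl ring and is bonded to B3, and B3 carries H3. On the right, the former H9 sits on O8 and the former H3 sits on C2. Which bonds must change? H9-O8 and H3-C2 form, and H9-N9 and B3-H3 break.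

What would you make of that with no computer at hand? The forecaster reasoned that the two transfers would be coupled. It reasoned that the hydride on boron would become more hydridic as nitrogen lost its proton. It argued that the oxygen would become basic enough for the proton only as hydride delivery put negative charge on the carbon dioxide fragment.

What should all that cost? The forecaster judged that the aryl ring would cut two ways. It expected the ring to ease the proton step by making nitrogen more acidic. It expected the same ring to raise the cost of the hydride step by making the hydride less nucleophilic. Carbon dioxide should be a poor hydride acceptor until bent, and that bending should cost energy. Bringing two molecules into one tight arrangement should add an entropy penalty. The forecaster concluded that these costs would decide the height of the barrier.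

And the geometry? B3-H3 should be stretched beyond its normal length and still unbroken, and H3-C2 should still be long. The forecaster judged that the transition state would be balanced and central. It reasoned that this structure would resemble neither reactants nor products.

Now to the calculation, and to the hydrogen travelling from boron to carbon. On the boron side you have a B3-H3 distance of 1.22 Å at the reactant end of the path and a B3-H3 distance of 1.49 Å at the transition state. The forecast of 1.40 Å for B3-H3 came out 0.09 Å too short, which counts as a hit. At the carbon end, the path finishes with an H3-C2 distance of 1.12 Å at the product end of the path, and the saddle point has an H3-C2 distance of 1.25 Å at the transition state. The forecast of 1.50 Å for H3-C2 came out 0.25 Å too long.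

What about the proton? Its starting bond to nitrogen appears as an H9-N9 distance of 1.02 Å at the reactant end of the path, and the saddle point has an H9-N9 distance of 1.23 Å at the transition state. On the oxygen side you find an H9-O8 distance of 1.26 Å, and the path finishes with an H9-O8 distance of 0.98 Å at the product end of the path.

How much does this cost? Energies are given in free energy (harmonic, 1 M) at B3LYP-D3(BJ)/def2-TZVP//B3LYP-D3(BJ)/def2-SVP in the gas phase, unless something else is named, and a barrier is counted from the separated molecules. The step as a whole comes to a reaction energy of -5.1 kcal/mol in free energy (harmonic, 1 M) between the separate, relaxed molecules of the two sides at B3LYP-D3(BJ)/def2-TZVP//B3LYP-D3(BJ)/def2-SVP in the gas phase. Now the climb itself. On the geometries optimised at B3LYP-D3(BJ)/def2-SVP, the saddle point's and those of the minima on both sides, the barrier in free energy (harmonic, 1 M) above the separated molecules in the gas phase comes to 19.8 kcal/mol at B3LYP-D3(BJ)/def2-SVP, 26.3 kcal/mol at B3LYP/6-31G(d), 25.7 kcal/mol at M06-2X/def2-TZVP, 21.7 kcal/mol at PBE0-D3(BJ)/def2-TZVP and 24.1 kcal/mol at B3LYP-D3(BJ)/def2-TZVP. The blind forecast of 30.0 kcal/mol for the barrier in free energy (harmonic, 1 M) above the separated molecules at B3LYP-D3(BJ)/def2-TZVP//B3LYP-D3(BJ)/def2-SVP in the gas phase came out 5.9 kcal/mol too high.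

Let us look inside the saddle point. Bond orders are Wiberg bond orders in the IAO basis and charges are IAO charges, at B3LYP-D3(BJ)/def2-SVP. Compare the bonds that break: the bond order of B3-H3 at the transition state, 0.36, is smaller than that of H9-N9, 0.48. Now the bonds that form: the bond order of H9-O8 at the transition state, 0.39, is smaller than that of H3-C2, 0.57. Beside those stand a C2-O8 bond order of 1.40 at the transition state and a B3-N9 bond order of 0.93.

Where does the charge go? Partner A has given up 0.36 e of charge at the transition state, and partner B has taken up 0.36 e of charge at the transition state. Boron shows a charge of -0.35 e on B3 at the reactant end of the path and a charge of -0.09 e on B3 at the transition state. At the receiving carbon you read a charge of 0.70 e on C2 at the reactant end of the path and a charge of 0.51 e on C2 at the transition state.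

How far has each bond come? B3-H3 has covered 64% of the way to its product bond order, and H3-C2 has covered 63% of the way to its product bond order. For the proton, H9-N9 has covered 44% of the way to its product bond order, and H9-O8 has covered 46% of the way to its product bond order. The four forming and breaking bonds have made 54% of their change in bond order on average, with a synchronicity of 0.89 at the transition state. Along the path the bonds change in one stage. And the look of the saddle point? The blind forecast that the transition state would be central holds: the transition state is central.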